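`COC(=O)[C:7](/[CH:8]=[N:4]/c1ccco1)=[N+:2]=[N-:5]`

Which bonds change in this step, and what should I allow for when I read its barrier?

The bonds to be made and altered lie among N2, N5, N4, C8 and C7 in this reaction: `COC(=O)[C:7](/[CH:8]=[N:4]/c1ccco1)=[N+:2]=[N-:5]>>COC(=O)[c:7]1[cH:8][n:4](-c2ccco2)[n:5][n:2]1`. As drawn, from left to right, this step is a ring closure of an alpha-diazoimine to a 1,2,3-triazole.

Read the reactant along its chain of five atoms: N5, N2, C7, C8, N4. N5 and N2 make up the diazo group. N5 is the terminal nitrogen, with the formal negative charge, and N2 is the inner nitrogen, with the formal positive charge. N2 is joined to C7 by a double bond. C7 also carries the methyl ester group, and a single bond leads from it to C8. C8 bears one hydrogen and a double bond to N4, the imine nitrogen. N4 carries a furan ring, attached through the ring carbon next to the ring oxygen. The two ends of the chain are N5 and N4, and these are the atoms that meet.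

N4-N5 is the one new bond that forms, so the chain closes into a five-membered ring. No bond breaks as drawn, and every link of the chain stays. N4-C8 drops to a single bond, and so does N2-C7. C8-C7 gains double-bond character. N2-N5 remains a link between neighbouring nitrogens. The new ring of the product is a triazole, with N4, N5 and N2 as its three nitrogens and C7 and C8 as its two carbons. N4 now bears the furan ring, C7 the ester group and C8 its hydrogen, and the formal charges are gone.

Gas phase, electronic energies, barriers from the reactant at its lowest located minimum; the geometries come from B3LYP-D3(BJ)/def2-SVP. At B3LYP/def2-SVP this step's barrier is 10.2 kcal/mol, at B3LYP-D3(BJ)/def2-SVP 9.6 kcal/mol: a move by -0.6 kcal/mol. Of its class 65 steps are computed alike: for them that move has a median of -0.6 kcal/mol, and eight of ten lie between -1.0 kcal/mol and +0.2 kcal/mol: this step lies inside that span. The barrier at B3LYP/def2-SVP with the class's median added came within 0.8 kcal/mol of the barrier at B3LYP-D3(BJ)/def2-SVP in eight of ten or more of these steps: allow for as much on a next step of the class. On this step itself 10.2 kcal/mol with the median added gives 9.6 kcal/mol, 0.0 kcal/mol from the 9.6 kcal/mol at B3LYP-D3(BJ)/def2-SVP: within that allowance; with nothing added the two barriers lie 0.6 kcal/mol apart; this step is one of the 65 steps counted.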